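Bonds to make and break in `O=c1o[cH:9][cH:1][cH:3][cH:8]1.Brc1ccc([CH:2]=[CH2:7])cc1>>O=C1O[C@H:9]2[CH:1]=[CH:3][C@@H:8]1[CH2:7][C@@H:2]2c1ccc(Br)cc1`: C8-C7 and C9-C2 form, and none breaks outright. The step drawn here, read from left to right, is a Diels-Alder reaction of a 2-pyrone with an alkene.

Start with the pyrone. It is a six-membered ring of five carbons and one oxygen. Going round, it runs from the unlabelled carbonyl carbon to the ring oxygen, then C9, C1, C3 and C8, and back to the carbonyl carbon. Drawn with localised double bonds, it has them at C1-C9 and C8-C3, joined by the single bond C3-C1. C9 bears the ring oxygen and one hydrogen, C8 bears the carbonyl carbon and one hydrogen, and C1 and C3 carry one hydrogen each.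

The second molecule is a styrene with bromine on the benzene ring, para to the vinyl group. The two ends of its C7-C2 double bond differ: C7 is a terminal methylene, and C2 carries one hydrogen and the bromophenyl ring.

C8-C7 joins the methylene end to the carbon beside the carbonyl group. C9-C2 joins the carbon bearing the bromophenyl ring to the carbon beside the ring oxygen. Inside the pyrone, C1-C9 drops to a single bond, C8-C3 drops to a single bond, and C3-C1 rises to a double bond. In the alkene, C7-C2 drops to a single bond.

The product has a new six-membered carbon ring made of C9, C1, C3, C8, C7 and C2. The ester group now spans C8 and C9 as a two-atom bridge, so the skeleton is bicyclic, with three two-atom bridges between those two carbons. C9, C8 and C2 are drawn as stereocentres.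

Both barriers count from the separated molecules, at B3LYP-D3(BJ)/def2-SVP, with geometries and harmonic frequencies of that level, as ideal gases at 298.15 K and 1 atm each; in this class two molecules meet at the saddle point. The Gibbs free energy of activation is the electronic barrier plus the changes in zero-point energy and thermal enthalpy, plus the entropy term, which is minus the temperature times the change in entropy. This reaction's barrier: 14.6 kcal/mol in electronic energy, 29.9 kcal/mol in free energy; the correction is +15.3 kcal/mol. The entropy term alone comes to +14.5 kcal/mol: at the saddle point two molecules move as one unit, and free motion has turned into vibration. 34 reactions of the class are counted: their median correction is +15.5 kcal/mol, and four of five run from +14.8 kcal/mol to +16.1 kcal/mol; here it lies inside that range. A margin of 0.7 kcal/mol around the electronic barrier plus 15.5 kcal/mol took in at least four in five of these reactions: keep it for a further reaction. Here: 14.6 kcal/mol plus 15.5 kcal/mol makes 30.1 kcal/mol, against 29.9 kcal/mol computed: 0.2 kcal/mol apart, inside the margin.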